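At the reactant end of the path every bond is still as drawn on the left of this reaction: `CC(=O)[C:6]#[N+:8][N-:7]C.C[C:2](C1CC1)=[CH2:9]>>CC(=O)[C:6]1=[N:8][N:7](C)[C@:2](C)(C2CC2)[CH2:9]1`.

The step drawn here, read from left to right, is a 1,3-dipolar cycloaddition of a nitrile imine to an alkene.

Take one partner, `C[N-:7][N+:8]#[C:6]C(C)=O`. Its chain runs from a methyl group on N7 through N8 to C6, and C6 carries an acetyl group. C6 and N8 share a triple bond, N8 bears the formal positive charge and N7 the formal negative one. The other partner, `[CH2:9]=[C:2](C)C1CC1`, has a double bond between C2 and the methylene end C9. C2 also carries a methyl group and a cyclopropyl ring.

On the right of the arrow two new bonds stand, C6-C9 and N7-C2. They join the two molecules, so a five-membered ring closes, made of C6, N8, N7, C2 and C9. C9-C2 drops to a single bond, and C6-N8 is drawn double there. N7 keeps its methyl group, C6 its acetyl group and C2 its cyclopropyl ring, and the formal charges are gone.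

Following this change along the path takes energies and bond orders. In what comes, unless something else is named, barriers are counted from the complex of the two partners and given in electronic energy, in the gas phase, at B3LYP-D3(BJ)/def2-SVP. Throughout, the bond orders are of Wiberg's kind, in the IAO basis and the charges are IAO charges.

Where along the path does the transition state lie? The transition state lies at 14% of the stretch of the path in which the bonds change. The atoms to look at there are C6 and C9, then N7 and C2. The point at 14% of the stretch of the path in which the bonds change has an electronic energy at B3LYP-D3(BJ)/def2-SVP in the gas phase of 6.7 kcal/mol above the complex of the two partners, with 2.25 Å for C6-C9 (bond order 0.23), 2.90 Å for N7-C2 (0.07).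

How high is the barrier? The calculation gives a 6.7 kcal/mol barrier in electronic energy above the complex of the two partners at B3LYP-D3(BJ)/def2-SVP in the gas phase. Beside it stands a 9.1 kcal/mol barrier in electronic energy above the complex of the two partners at ωB97M-V/def2-TZVP//B3LYP-D3(BJ)/def2-SVP in the gas phase.

Which of the two new bonds has come further at the transition state? At the transition state, C6-C9 is further along than N7-C2. And how far have C6-C9 and N7-C2 come on average, judged by their bond orders? Early or late is judged here by the bond orders: on average the two forming bonds have come 15% of their way at the transition state (early under 40%, late over 60%), which makes it early; the place on the way, in per cent of the stretch, is a second measure.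

Do C6-C9 and N7-C2 change together or one after the other? Along the path C6-C9 changes before N7-C2. The path has a single stage. In the calculation, C6-C9 reaches half of its change at 26% of the stretch of the path in which the bonds change, and N7-C2 reaches half of its change at 68% of that stretch.

The bond to read now is N7-C2, with C6-C9 beside it. The point at 76% of the stretch of the path in which the bonds change has an electronic energy at B3LYP-D3(BJ)/def2-SVP in the gas phase of 24.8 kcal/mol below the complex of the two partners, with 1.53 Å for C6-C9 (bond order 0.94), 2.10 Å for N7-C2 (0.55).

The path goes on beyond the point at 76% of that stretch: the energy there is still 37.2 kcal/mol above the minimum at the product end of the path. For the step as drawn, the calculation has a reaction energy of -62.0 kcal/mol in electronic energy between the minima at the two ends of the path at B3LYP-D3(BJ)/def2-SVP in the gas phase.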